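The formyl member: `CC(=O)[N-:5][N+:7](C)=[CH2:6].C/[CH:1]=[CH:9]\C=O>>CC(=O)[N:5]1[N:7](C)[CH2:6][C@@H:1](C)[C@H:9]1C=O`. The nitro member: `CC(=O)[N-:5][N+:7](C)=[CH2:6].C/[CH:1]=[CH:9]\[N+](=O)[O-]>>CC(=O)[N:5]1[N:7](C)[CH2:6][C@H:1](C)[C@@H:9]1[N+](=O)[O-]`. As drawn, from left to right, either reaction is a 1,3-dipolar cycloaddition of an azomethine imine to an alkene.

Same in both: the azomethine imine and the methyl end of the alkene. The azomethine imine is a chain of three atoms, C6, N7 and N5. C6 is a methylene end, double-bonded to N7. N7 carries a methyl group and the formal positive charge. N5 carries an acetyl group and the formal negative charge. The alkene has C1 and C9 as its double bond, with a methyl group on C1, and the two substituents stand cis as drawn. Two bonds form in both members: C6-C1 and N5-C9. No bond breaks as drawn; C6-N7 drops to a single bond, and C1-C9 drops to a single bond. The one change is the group on C9: a formyl group in the formyl member, a nitro group in the nitro member. The formyl group is bonded to C9 through its carbonyl carbon, the nitro group through its nitrogen. Either way the group sits directly on a reacting atom, at one end of the new N5-C9 bond. Each product is a five-membered ring running N5, N7, C6, C1, C9, with acetyl on N5, methyl on N7, methyl on C1, and the formyl or nitro group on C9. The formal charges on N5 and N7 are gone.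

Both kinds of energy rest on the geometries computed at B3LYP-D3(BJ)/def2-SVP, and the harmonic frequencies are computed there too; the barriers are given at B3LYP-D3(BJ)/def2-SVP, in the gas phase, all of them; which barrier is the lower is said only for gaps over 1.0 kcal/mol; for either member a barrier is the height above the separated molecules; a zero-point-corrected energy holds the electronic energy and the zero-point energy of the harmonic vibrations. The members are compared by their exo transition states, and the endo ones are left out. The barriers in electronic energy are 4.2 kcal/mol for the formyl member and 2.5 kcal/mol for the nitro member: the nitro member has the lower barrier, by 1.7 kcal/mol. In the zero-point-corrected energy, the formyl member has a barrier of 5.8 kcal/mol and the nitro member one of 4.0 kcal/mol: the nitro member has the lower barrier, by 1.8 kcal/mol. With the change of the kind of energy the formyl member's barrier moves by +1.6 kcal/mol and the nitro member's by +1.5 kcal/mol; with its sign, as the nitro member's barrier less the formyl member's, the gap reads -1.7 kcal/mol and then -1.8 kcal/mol: a move of 0.1 kcal/mol. Across 105 counted pairs of 134 reactions in this class, the sizes of the moves have these medians: 1.6 kcal/mol for a barrier, 0.2 kcal/mol for a gap; for eight of ten gaps the move is 0.5 kcal/mol or less; of the 79 pairs with a called gap in electronic energy the order is the same in the zero-point-corrected energy for 79, the other way round for none and too close to call for none; the class's count takes in this pair too. For a further pair of this class, the gap in the zero-point-corrected energy is estimated as the gap in electronic energy, plus or minus 0.5 kcal/mol in eight cases of ten; against a gap's 0.2 kcal/mol, a barrier's own median move is 1.6 kcal/mol: twice as much or more; what is counted is what the change of the kind of energy does to a pair's gap, not the error of the harmonic treatment. The gap of this pair moves by 0.1 kcal/mol, which lies within the 0.5 kcal/mol that covers eight cases of ten; and the order stands: the lower barrier is the nitro member's in electronic energy and in the zero-point-corrected energy.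

How often such an estimate holds was counted on some computed cases of the class; for further cases it may hold less often.

With the geometries unchanged, a better level, ωB97M-V/def2-TZVP, gives electronic barriers of 10.6 kcal/mol for the formyl member and 10.2 kcal/mol for the nitro member. By those values the two barriers are too close to rank. With zero-point energy, by the same corrections as above, they become 12.2 kcal/mol for the formyl member and 11.7 kcal/mol for the nitro member, so there the two barriers are too close to rank.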